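Two bonds have to break in the step on our board, `O=[N+]([O-])c1cc2[c:7]([C:1](=[O:4])[O-:3])[n:6][o:9][c:2]2cc1F>>[O:4]=[C:1]=[O:3].O=[N+]([O-])c1cc([C:7]#[N:6])[c:2]([O-:9])cc1F`: C1-C7 and N6-O9, and the drawing marks none that forms. As drawn, from left to right, this step is a Kemp decarboxylation, in which a 1,2-benzisoxazole-3-carboxylate loses carbon dioxide as the N-O bond breaks, drawn as one step.

Let us read the left side. The carboxylate carbon C1 carries O3 and O4 and hangs on C7. From C7 the way around the ring runs through N6 and O9 to C2. That five-membered ring is fused to a benzene ring bearing a nitro group and a fluorine. On the right, C7-N6 is drawn as the triple bond of the cyano group, O9 is an anionic oxygen on C2, and O3 and O4 are the two ends of carbon dioxide. The formal negative charge moves from the carboxylate to O9.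

Do C1-C7 and N6-O9 break in one motion or in sequence? How high is the climb, and where does the step end?

We begin with lengths. The reactant has C1-C7 at 1.53 Å at the reactant end of the path and N6-O9 at 1.41 Å. The saddle point shows C1-C7 at 1.75 Å and N6-O9 at 2.03 Å at the transition state. Now we need a common measure: by bond order is meant the Wiberg bond order in the IAO basis, by charge the IAO charge, at B3LYP-D3(BJ)/ma-def2-SVP (with p functions on hydrogen). Which of the two bonds has come further? C1-C7 stands at 38% of its change in bond order at the transition state, while N6-O9 stands at 61% of its change in bond order. Along the path C1-C7 lags behind N6-O9. Along the path the bonds change in one stage, and the saddle point is central.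

How much of the negative charge has reached its new home? The oxygen in question shows a charge of -0.19 e on O9 at the reactant end of the path and a charge of -0.43 e on O9 at the transition state.

Now for the energies. Here the level is ωB97M-V/def2-TZVP//B3LYP-D3(BJ)/ma-def2-SVP (with p functions on hydrogen) in a conductor-like polarizable continuum model of acetonitrile, energies are told in electronic energy and a barrier is measured from the reactant at its lowest located minimum, save where something else is named; the geometries were optimised in that medium too. For the climb, the calculation gives a barrier of 23.0 kcal/mol at ωB97M-V/def2-TZVP//B3LYP-D3(BJ)/ma-def2-SVP (with p functions on hydrogen) in a conductor-like polarizable continuum model of acetonitrile, in electronic energy, above the reactant at its lowest located minimum. The step ends, in the calculation, with a -32.5 kcal/mol reaction energy at ωB97M-V/def2-TZVP//B3LYP-D3(BJ)/ma-def2-SVP (with p functions on hydrogen) in a conductor-like polarizable continuum model of acetonitrile, in electronic energy, between the separate, relaxed molecules of the two sides.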